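Let us begin with nothing but the structures on the board. The first thing to meet the eye is this: `C[C:9]1=[C:8](c2cccc(C#N)c2)[CH2:6]S[CH2:7]1>>C[c:9]1[c:8](-c2cccc(C#N)c2)[cH:6]s[cH:7]1.[H][H]`. The step drawn here, read from left to right, is a loss of dihydrogen from a five-membered ring (a 1,4-elimination across the ring). Reading the drawing, we see a ring with sulfur between C6 and C7, and with the double bond between C8 and C9. C8 bears the cyanophenyl group and C9 the methyl group. H6 sits on C6 and H7 on C7. H6-H7 forms, and H6-C6 and C7-H7 break.

The forecaster reasoned that the two hydrogens would leave as one molecule and that a new thiophene ring would be the payoff. It thought that the groups on C8 and C9 should shift the barrier only slightly. The forecaster argued that both carbon-hydrogen bonds would have to stretch a good deal before the bond between the hydrogens would be well formed. The forecaster concluded that this stretching would set the barrier, whatever the ring gained. At the transition state the two hydrogens should already stand close, just past their separation in a free hydrogen molecule. H6-C6 should be clearly stretched by then. The forecaster judged that bond breaking and bond making would have come equally far, and it concluded that the transition state would be central.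

Now we turn to the calculation. Energies are given in free energy (harmonic, 1 atm) at ωB97M-V/def2-TZVP//B3LYP-D3(BJ)/def2-SVP in the gas phase and a barrier is counted from the reactant at its lowest located minimum, unless something else is named. For the two ends of the step, we find a 2.4 kcal/mol reaction energy in free energy (harmonic, 1 atm) between the separate, relaxed molecules of the two sides at ωB97M-V/def2-TZVP//B3LYP-D3(BJ)/def2-SVP in the gas phase. How high is the climb between them? The barrier in free energy (harmonic, 1 atm) above the reactant at its lowest located minimum in the gas phase, always with the saddle point and the minima on both sides as optimised at B3LYP-D3(BJ)/def2-SVP, comes to 55.5 kcal/mol at B3LYP-D3(BJ)/def2-SVP, 63.0 kcal/mol at M06-2X/6-31G(d), 54.9 kcal/mol at PBE0-D3(BJ)/def2-TZVP, 60.7 kcal/mol at ωB97X-D/def2-TZVP and 58.9 kcal/mol at ωB97M-V/def2-TZVP. The blind forecast of 46.0 kcal/mol for the barrier in free energy (harmonic, 1 atm) above the reactant at its lowest located minimum at ωB97M-V/def2-TZVP//B3LYP-D3(BJ)/def2-SVP in the gas phase was 12.9 kcal/mol too low.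

We turn to the medium. The barrier, counted from the reactant at its lowest located minimum, moves by 0.9 kcal/mol on the way from the gas phase into the SMD (solvation model based on density) continuum model of acetonitrile, at B3LYP-D3(BJ)/def2-SVP, in electronic energy: the two values count as about the same. With a second medium, the barrier, counted from the reactant at its lowest located minimum, moves by 0.8 kcal/mol on the way from the gas phase into the SMD (solvation model based on density) continuum model of toluene, at B3LYP-D3(BJ)/def2-SVP, in electronic energy: the two values count as about the same.

Let us leave the energies and go to the saddle point, which has a single imaginary frequency of 1519i cm-1. In that mode, H6-H7 makes up 49% of the stretching of the three forming and breaking bonds in the imaginary mode, H6-C6 makes up 25% of the stretching of the three forming and breaking bonds in the imaginary mode and C7-H7 makes up 26% of the stretching of the three forming and breaking bonds in the imaginary mode.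

We take the new bond between the hydrogens. The path ends with H6-H7 measuring 0.76 Å at the product end of the path, and the optimised saddle point has H6-H7 measuring 1.03 Å at the transition state. The forecast of 1.03 Å for H6-H7 was exactly right, which counts as a hit.

On the carbon side, the breaking bond goes from H6-C6 measuring 1.10 Å at the reactant end of the path to H6-C6 measuring 1.54 Å at the transition state. The forecast of 1.45 Å for H6-C6 was 0.09 Å too short, which counts as a hit.

Across the sulfur, the ring shows C7-H7 measuring 1.10 Å at the reactant end of the path and then C7-H7 measuring 1.55 Å at the transition state.

Lengths give us one view, and electron counts give us another. By bond order is meant the Wiberg bond order in the IAO basis, by charge the IAO charge, at B3LYP-D3(BJ)/def2-SVP. At the saddle point we read H6-H7 with a bond order of 0.44 at the transition state, H6-C6 with a bond order of 0.45 and C7-H7 with a bond order of 0.44. Inside the ring we find C6-C8 with a bond order of 1.23, C9-C7 with a bond order of 1.26 and C8-C9 with a bond order of 1.51.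

Now the charges on the two departing hydrogens. One of them shows H6 with a charge of 0.13 e at the reactant end of the path and H6 with a charge of 0.00 e at the transition state. The other shows H7 with a charge of 0.14 e at the reactant end of the path and H7 with a charge of 0.01 e at the transition state.

What does the whole journey look like? The path runs in one stage. Moreover, along the path C7-H7 and H6-C6 change together, and along the path C7-H7 and H6-H7 change together.

How far has each bond come at the saddle point? H6-H7 has made 44% of its change in bond order at the transition state. Of the two bonds to carbon, H6-C6 has made 52% of its change in bond order, and C7-H7 has made 53% of its change in bond order. The three forming and breaking bonds have made 50% of their change in bond order on average. The blind forecast that the transition state would be central holds: the saddle point is central.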